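`COC(=O)[N-:8]/[N+:6](C)=[N:2]/C.CO[CH:7]=[CH2:9]`

Two bonds have to be made in this step, N2-C7 and N8-C9, and you can read both straight off the reaction as drawn: `COC(=O)[N-:8]/[N+:6](C)=[N:2]/C.CO[CH:7]=[CH2:9]>>COC(=O)[N:8]1[N:6](C)[N:2](C)[C@@H:7](OC)[CH2:9]1`. The drawing shows no bond lost outright. N2-N6 drops to a single bond and C7-C9 drops to a single bond.

The step drawn here, read from left to right, is a 1,3-dipolar cycloaddition of an azimine to an alkene.

Now take the two partners one at a time. One is `C/[N:2]=[N+:6](\C)[N-:8]C(=O)OC`. Walk along its chain of three nitrogens: N8 carries the methyl ester group and a formal negative charge, N6 in the middle carries a methyl group and a formal positive charge, and N2 at the other end carries a methyl group of its own. The other partner is `[CH2:9]=[CH:7]OC`: C7 carries the methoxy group, and C9 is a methylene end. So N2 has to find C7, N8 has to find C9, and the two ends of the chain close onto the two ends of the alkene. The drawn product is `COC(=O)N1C[C@H](OC)N(C)N1C`, a five-membered ring of three nitrogens and two carbons.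

Before we walk along the path, fix the terms. Here the level is B3LYP-D3(BJ)/def2-SVP in the gas phase, energies are told in electronic energy and a barrier is measured from the complex of the two partners, save where something else is named, and by bond order is meant the Wiberg bond order in the IAO basis, by charge the IAO charge. Three things are left for you to settle on the way: where the transition state lies, how far the forming bonds have come there, and how high it stands.

Keep your eye on two pairs of atoms, N2 with C7 and N8 with C9. 25% of the way along the stretch of the path in which the bonds change, the electronic energy at B3LYP-D3(BJ)/def2-SVP in the gas phase lies 10.8 kcal/mol above the complex of the two partners; N2-C7 measures 2.49 Å (bond order 0.11), N8-C9 measures 2.35 Å (0.13).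

Where does the transition state lie? 53% of the stretch of the path in which the bonds change lies before the transition state. And how far have the forming bonds come there? The two forming bonds have made 41% of their change in bond order at the transition state, on average: by that measure (under 40% early, over 60% late) it is central; where it lies on the way, in per cent of the stretch, is another measure. The transition state has the endo shape, with the methoxy group as the reference.

How high does it stand? The calculation gives a barrier of 17.6 kcal/mol at B3LYP-D3(BJ)/def2-SVP in the gas phase, in electronic energy, above the complex of the two partners. Beside it stands a barrier of 23.2 kcal/mol at ωB97M-V/def2-TZVP//B3LYP-D3(BJ)/def2-SVP in the gas phase, in electronic energy, above the complex of the two partners. The path has a single stage.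

Now look again at N2 and C7, and at N8 and C9, on the other side of the transition state. 76% of the way along the stretch of the path in which the bonds change, the electronic energy at B3LYP-D3(BJ)/def2-SVP in the gas phase lies 5.1 kcal/mol above the complex of the two partners; N2-C7 measures 1.86 Å (bond order 0.71), N8-C9 measures 1.71 Å (0.79).

From the point at 76% of that stretch the energy has 37.5 kcal/mol yet to fall to the minimum at the product end of the path. The step comes out with a reaction energy of -32.4 kcal/mol at B3LYP-D3(BJ)/def2-SVP in the gas phase, in electronic energy, between the minima at the two ends of the path.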